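In `C[C:4](=[O:7])[O:1][CH:9]=O.N=[CH2:6]>>C[C:4]([OH:7])=[O:1].[H]/N=[CH:6]\[CH:9]=O`, the left side holds two small molecules. O1 bridges two carbonyl carbons: C4 carries a methyl group and the doubly bonded O7, while C9 carries a hydrogen and its own doubly bonded oxygen. In the other molecule, C6 carries H6, a further hydrogen and a double bond to nitrogen. On the right, C9 stands on C6 and the former H6 stands on O7. Reading the two sides against each other, C9-C6 forms and O7-H6 forms, while H6-C6 breaks and O1-C9 breaks. C4-O7 drops to a single bond and C4-O1 rises to a double bond. The formyl group passes from O1 to C6, and H6 passes from C6 to O7 in the same step. At the saddle point, the reacting atoms C4, O7, H6, C6, C9 and O1 form a ring of six atoms. The saddle point and the minima on both sides were optimised at B3LYP-D3(BJ)/def2-SVP in the gas phase, and every other level named here is a single point on those geometries. How high is the barrier of this step, what is its reaction energy, and how far does each number differ from level to level? Unless something else is named, an energy here is an electronic energy at B3LYP-D3(BJ)/def2-SVP in the gas phase, and a barrier is counted from the separated molecules. For the step as drawn, the calculation finds a barrier of 49.3 kcal/mol in electronic energy above the separated molecules at B3LYP-D3(BJ)/def2-SVP in the gas phase and a 0.6 kcal/mol reaction energy in electronic energy between the separate, relaxed molecules of the two sides at B3LYP-D3(BJ)/def2-SVP in the gas phase. The single point that keeps the basis set of the optimisation returns a barrier of 53.4 kcal/mol in electronic energy above the separated molecules at B3LYP/def2-SVP//B3LYP-D3(BJ)/def2-SVP in the gas phase and a 0.6 kcal/mol reaction energy in electronic energy between the separate, relaxed molecules of the two sides at B3LYP/def2-SVP//B3LYP-D3(BJ)/def2-SVP in the gas phase. In electronic energy in the gas phase, the change from B3LYP-D3(BJ)/def2-SVP to B3LYP/def2-SVP//B3LYP-D3(BJ)/def2-SVP raises the barrier, counted from the separated molecules, by 4.1 kcal/mol. A different basis set enters with the next single point, which yields a barrier of 57.5 kcal/mol in electronic energy above the separated molecules at M06-2X/def2-TZVP//B3LYP-D3(BJ)/def2-SVP in the gas phase and a 0.3 kcal/mol reaction energy in electronic energy between the separate, relaxed molecules of the two sides at M06-2X/def2-TZVP//B3LYP-D3(BJ)/def2-SVP in the gas phase. In electronic energy in the gas phase, the change from B3LYP-D3(BJ)/def2-SVP to M06-2X/def2-TZVP//B3LYP-D3(BJ)/def2-SVP raises the barrier, counted from the separated molecules, by 8.2 kcal/mol. The last single point keeps that basis set and returns a barrier of 56.3 kcal/mol in electronic energy above the separated molecules at ωB97M-V/def2-TZVP//B3LYP-D3(BJ)/def2-SVP in the gas phase and a -0.4 kcal/mol reaction energy in electronic energy between the separate, relaxed molecules of the two sides at ωB97M-V/def2-TZVP//B3LYP-D3(BJ)/def2-SVP in the gas phase. In electronic energy in the gas phase, the change from B3LYP-D3(BJ)/def2-SVP to ωB97M-V/def2-TZVP//B3LYP-D3(BJ)/def2-SVP raises the barrier, counted from the separated molecules, by 7.0 kcal/mol.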